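The forecaster saw the structures, the bonds that change, the level and the medium, and it saw no number from the calculation.

The reaction as drawn is `COC(=O)[c:1]1o[cH:7][cH:5][cH:2]1.CCOC[CH:6]=[O:8]>>CCOC[C@H:6]1[C@@H:7]2O[C@@:1](C(=O)OC)([CH:2]=[CH:5]2)[O:8]1`. The step drawn here, read from left to right, is a hetero-Diels-Alder reaction of a diene with a heterodienophile. Partner A is `COC(=O)[c:1]1[cH:2][cH:5][cH:7]o1`, which bears C1, C2, C5 and C7, and partner B is `CCOC[CH:6]=[O:8]`, which bears C6 and O8. C1 carries the ester group, and C6 is the carbonyl carbon of the aldehyde. Two bonds form, C7-C6 and C1-O8. C6-O8 drops to a single bond, and the product has a double bond between C2 and C5.

How high should the climb be? The forecaster reasoned that the ring of partner A would have to give up its stabilization. It thought the aldehyde a weak partner without an external activator. The ester group should make partner A a poorer nucleophile toward the carbonyl carbon, which should raise the barrier further.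

What should the two new bonds look like at the transition state? The forecaster pictured attack of C7 on the electrophilic carbon C6 as the main interaction, so it expected C7-C6 to be the more developed bond. It expected C1-O8 to lag and to stay considerably longer, since this bond would form at the ester-bearing carbon through an oxygen lone pair.

Where on the path should the transition state lie? The forecaster reasoned that the step would sacrifice the stabilization of the ring and be at best weakly downhill, and it concluded that the transition state would be late.

Now the energies. The setting, unless another is named: electronic energy, ωB97M-V/def2-TZVP//B3LYP-D3(BJ)/def2-SVP, the gas phase, with a barrier measured from the separated molecules. The geometry level on its own supplies a barrier that comes to 22.2 kcal/mol in electronic energy above the separated molecules at B3LYP-D3(BJ)/def2-SVP in the gas phase. The calculation arrives at a barrier that comes to 24.8 kcal/mol in electronic energy above the separated molecules at ωB97M-V/def2-TZVP//B3LYP-D3(BJ)/def2-SVP in the gas phase. The blind forecast of 32.0 kcal/mol for the barrier in electronic energy above the separated molecules at ωB97M-V/def2-TZVP//B3LYP-D3(BJ)/def2-SVP in the gas phase came out 7.2 kcal/mol too high.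

What does the whole step cost? Across the step stands a reaction energy that comes to 5.3 kcal/mol in electronic energy between the separate, relaxed molecules of the two sides at ωB97M-V/def2-TZVP//B3LYP-D3(BJ)/def2-SVP in the gas phase.

How is the climb built up? Bending the partners into their saddle-point shapes has a price. The electronic distortion energy of partner B at B3LYP-D3(BJ)/def2-SVP in the gas phase, 25.2 kcal/mol, is smaller than that of partner A, 33.3 kcal/mol. Set against that stands an electronic interaction energy of -36.2 kcal/mol between the two distorted partners at the transition state at B3LYP-D3(BJ)/def2-SVP in the gas phase.

What passes between the partners? By bond order is meant the Wiberg bond order in the IAO basis, by charge the IAO charge, at B3LYP-D3(BJ)/def2-SVP. At the saddle point, partner A has given up 0.29 e of charge at the transition state, and partner B has taken up 0.29 e of charge at the transition state.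

What is the geometry of that saddle point? The optimised structure has a single imaginary frequency of 408i cm-1. For the carbon-carbon bond, it shows a C7-C6 distance of 1.77 Å at the transition state. The forecast of 2.05 Å for C7-C6 came out 0.28 Å too long. The path ends with a C7-C6 distance of 1.57 Å at the product end of the path.

The carbon-oxygen bond stands at a C1-O8 distance of 2.04 Å at the transition state. The forecast of 2.30 Å for C1-O8 came out 0.26 Å too long. At the far end of the path comes a C1-O8 distance of 1.46 Å at the product end of the path.

How far have the bonds come? The bond order of C7-C6 at the transition state, 0.67, is larger than that of C1-O8, 0.34. In terms of progress, C7-C6 has covered 72% of the way to its product bond order at the transition state, and C1-O8 has covered 39% of the way to its product bond order. Elsewhere in the reacting atoms, the structure has a bond order of 1.63 for C5-C2 and a bond order of 1.29 for C6-O8. The two forming bonds have made 55% of their change in bond order on average. The blind forecast that the transition state would be late does not hold: this is a central transition state.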